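`CC(=O)O/[CH:5]=[CH:1]\[O:3][CH2:6]/[CH:9]=[CH:4]/C`

The bonds change within a ring of six atoms, which runs from C5 through C1, O3, C6 and C9 to C4 and is shut by the contact between C4 and C5. The reactant `CC(=O)O/[CH:5]=[CH:1]\[O:3][CH2:6]/[CH:9]=[CH:4]/C` is an open chain. In it O3 links an alkene carbon, C1, to the methylene carbon C6, C5 carries the acetoxy group, and C4 carries a methyl group. On the way to the product `CC(=O)O[C@@H:5]([C@@H:4](C)[CH:9]=[CH2:6])[CH:1]=[O:3]` the bond C5-C4 forms and the bond O3-C6 breaks. Around the ring the remaining four bonds trade places. C1-O3 rises to a double bond and becomes the aldehyde carbonyl. C6-C9 rises to a double bond and becomes the terminal vinyl group. C5-C1 drops to a single bond, and C9-C4 drops to a single bond as well. At the transition state the six reacting atoms adopt a chair. C5 and C4 both end as stereocentres, side by side in the product.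

How high is this saddle point, and does the answer depend on the kind of energy in which it is quoted? A convention comes before any value: the level is ωB97M-V/def2-TZVP//B3LYP-D3(BJ)/def2-SVP in the gas phase and the energies are given in electronic energy, unless something else is named; a barrier is counted from the reactant at its lowest located minimum. On that basis the calculation gives a barrier of 29.0 kcal/mol in electronic energy above the reactant at its lowest located minimum at ωB97M-V/def2-TZVP//B3LYP-D3(BJ)/def2-SVP in the gas phase. The vibrational terms are then added one at a time. With the zero-point term, going from electronic energy to electronic energy with zero-point energy at B3LYP-D3(BJ)/def2-SVP in the gas phase lowers the barrier, counted from the reactant at its lowest located minimum, by 1.4 kcal/mol. The result is a barrier of 27.5 kcal/mol in electronic energy with zero-point energy above the reactant at its lowest located minimum at ωB97M-V/def2-TZVP//B3LYP-D3(BJ)/def2-SVP in the gas phase. With the thermal terms included, going from electronic energy to enthalpy at B3LYP-D3(BJ)/def2-SVP in the gas phase lowers the barrier, counted from the reactant at its lowest located minimum, by 2.0 kcal/mol. The computed value is a barrier of 27.0 kcal/mol in enthalpy above the reactant at its lowest located minimum at ωB97M-V/def2-TZVP//B3LYP-D3(BJ)/def2-SVP in the gas phase. The free energy of activation is the difference in free energy between the transition state and the reactant, and it is the quantity that enters the rate constant in transition state theory. Going from electronic energy to free energy (harmonic, 1 atm) at B3LYP-D3(BJ)/def2-SVP in the gas phase moves the barrier, counted from the reactant at its lowest located minimum, by 0.3 kcal/mol, which counts as about the same. The harmonic treatment yields a barrier of 29.3 kcal/mol in free energy (harmonic, 1 atm) above the reactant at its lowest located minimum at ωB97M-V/def2-TZVP//B3LYP-D3(BJ)/def2-SVP in the gas phase. What does another treatment of the low modes give? That variant arrives at a barrier of 28.7 kcal/mol in free energy (low modes after Grimme, 1 atm) above the reactant at its lowest located minimum at ωB97M-V/def2-TZVP//B3LYP-D3(BJ)/def2-SVP in the gas phase. The standard state is the remaining choice, and here one molecule passes into one molecule. In the harmonic treatment the saddle point stands at a barrier of 29.3 kcal/mol in free energy (harmonic, 1 M) above the reactant at its lowest located minimum at ωB97M-V/def2-TZVP//B3LYP-D3(BJ)/def2-SVP in the gas phase.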